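Start with what hangs on the reacting atoms. In the ketene `CS[CH:7]=[C:8]=O`, C7 carries a methylthio group, attached through sulfur, and one hydrogen. Its neighbour C8 carries the ketene oxygen and has no hydrogen. In the aldehyde `CC(C)[CH:3]=[O:5]`, C3 carries an isopropyl group and one hydrogen, and O5 is the carbonyl oxygen, bonded to C3 alone. The branching carbon of the isopropyl group stands directly on C3 and holds two methyl groups and a hydrogen. So each of the two carbons that meet has one group besides its hydrogen: a sulfur group on the ketene side, a branched carbon group on the aldehyde side.

The whole change as drawn is `CS[CH:7]=[C:8]=O.CC(C)[CH:3]=[O:5]>>CS[C@H:7]1[C:8](=O)[O:5][C@H:3]1C(C)C`. C7-C3 forms, joining the end carbon of the ketene to the carbonyl carbon of the aldehyde. C8-O5 forms, joining the central carbon of the ketene to the aldehyde oxygen. C7-C8 drops to a single bond, and C3-O5 drops to a single bond. Every atom of the two starting molecules is still there at the end, and nothing leaves.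

The product is `CS[C@H:7]1[C:8](=O)[O:5][C@H:3]1C(C)C`, a cyclic ester with a four-membered ring. Going round that ring, the atoms run C7, C8, O5, C3 and back to C7. C8 keeps its outer oxygen as the carbonyl group of the ester, and O5 is now the ring oxygen. The methylthio group stays on C7, beside the carbonyl carbon C8. The isopropyl group stays on C3, beside the ring oxygen O5. C7 and C3 are neighbours in the ring, so the two groups end up on adjacent ring carbons, and each of these carbons keeps its hydrogen and is a stereocentre as drawn.

As drawn, this reaction is a [2+2] cycloaddition of a ketene with a carbonyl compound to a beta-lactone; a card of that class is counted over 31 such reactions that we have computed ourselves, each with a path that joins its two ends; all of them pair a monosubstituted ketene with an aliphatic aldehyde, come from parent structures in which the group on the ketene's end carbon and the group on the aldehyde's carbonyl carbon are varied, and have 9 to 12 non-hydrogen atoms in all. A barrier counts from the separated molecules; all energies are electronic, at ωB97M-V/def2-TZVP//B3LYP-D3(BJ)/def2-SVP in the gas phase. From 11.7 kcal/mol to 23.1 kcal/mol run the middle eight tenths of the card's barriers; the median of all is 17.9 kcal/mol. Tried on its own members, each left out in turn, the median of the others misses the calculated barrier by 3.3 kcal/mol on the mean; 48% of these estimates lie within two kcal/mol. The card's estimate for this reaction, made without it, comes to 17.8 kcal/mol. Its calculated barrier is 22.5 kcal/mol. That lies inside the span of the card's middle eight tenths. The estimate came out 4.7 kcal/mol too low, a miss larger than the card's mean error of 3.3 kcal/mol. At the saddle point, for C7-C3 eight of ten of the card's reactions have 2.10 Å to 2.45 Å, the card estimates 2.33 Å, and the calculation gives 2.43 Å; for C8-O5 eight of ten of the card's reactions have 1.68 Å to 2.10 Å, the card estimates 1.83 Å, and the calculation gives 1.75 Å. The saddle point is early, judged by how far the bond changes have come.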